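`C[c:1]1[cH:2][n:8][nH][c:4]1O`

You have a methyl group on C1 and a hydroxyl group on C4, and these two carbons are neighbours in the ring: `C[c:1]1[cH:2][n:8][nH][c:4]1O>>C[C:1]1=[CH:2][N:8]2N[C:4]21O`.

The steps classed with this one are steps that start from one molecule, taken from two public data sets and computed anew; they share one pattern of bonds with it: a carbon-nitrogen bond forms, an aromatic carbon-carbon bond becomes a double bond, an aromatic carbon-carbon bond becomes a single bond, two aromatic carbon-nitrogen bonds become single bonds and an aromatic nitrogen-nitrogen bond becomes a single bond. The class takes in which changing bonds share an atom and leaves out all else in a structure; in size the members go up to 10 non-hydrogen atoms.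

What is the reactant, then? It is a pyrazole, a five-membered aromatic ring with two adjacent nitrogens. Walk round it from C1: C2 carries a hydrogen, N8 carries none, the nitrogen beside N8 carries one, and C4 links that nitrogen back to C1.

Which atoms react? C4 and N8 are both bonded to the hydrogen-bearing nitrogen, and they are the pair that become bonded to each other. C4-N8 forms across the ring. C4-C1 drops to a single bond, C1-C2 rises to a double bond, and C2-N8 drops to a single bond.

What do you get? The product has two new rings sharing the bond C4-N8: a three-membered ring of C4, N8 and the hydrogen-bearing nitrogen, and a four-membered ring of C4, C1, C2 and N8. C4 now bears four single bonds, to oxygen, C1, N8 and that nitrogen. N8 now bears three single bonds, to C2, C4 and the same nitrogen.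

In this class one molecule passes through the saddle point; its barriers here are measured from the minimum at the reactant end of the path, at B3LYP-D3(BJ)/def2-SVP, gas phase, on that level's own geometries and harmonic frequencies. Vibrations keep half a quantum each even at absolute zero: the zero-point energy; its change on the way to the saddle point goes into the barrier. This step's barrier goes from 96.3 kcal/mol in electronic energy to 93.9 kcal/mol with zero-point energy: by -2.4 kcal/mol. The class is counted over 54 steps: their median correction is -2.9 kcal/mol, and four in five of them fall between -3.4 kcal/mol and -2.2 kcal/mol; the step told here lies inside that range. A margin of 0.7 kcal/mol around the electronic barrier less 2.9 kcal/mol took in at least four in five of these steps: keep it for a further step. Here: 96.3 kcal/mol less 2.9 kcal/mol leaves 93.4 kcal/mol, against 93.9 kcal/mol computed: 0.5 kcal/mol apart, inside the margin.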